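`CC(C)[S@:1]([CH2:9][CH:7]=[CH2:2])=[N:5]C(=O)c1ccco1`

Start with the left-hand structure. Sulfur S1 carries an isopropyl group, an allyl chain joined through its methylene carbon C9, and a double bond to N5. N5 in turn carries a carbonyl group with a furan ring on it. Along the allyl chain, C9 is joined to C7, and C7 is double-bonded to the terminal methylene carbon C2. The reaction as drawn is `CC(C)[S@:1]([CH2:9][CH:7]=[CH2:2])=[N:5]C(=O)c1ccco1>>CC(C)[S:1][N:5](C(=O)c1ccco1)[CH2:2][CH:7]=[CH2:9]`.

The step drawn here, read from left to right, is a [2,3] rearrangement of an allyl sulfilimine to an N-allyl sulfenamide.

Comparing the two sides, C2-N5 forms and C9-S1 breaks. C7-C9 rises to a double bond, and C2-C7 and S1-N5 each drop to a single bond. The isopropyl group stays on sulfur, the carbonyl group stays on N5, and sulfur and nitrogen remain joined. The allyl chain therefore leaves sulfur at one end and arrives on nitrogen at the other. How high is the barrier to this step, and what reaction energy goes with it? And how much do those two numbers differ from one level to another?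

The saddle point and the minima on both sides were optimised at B3LYP-D3(BJ)/def2-SVP, and every other level here is a single point on those geometries. What follows is electronic energy at B3LYP-D3(BJ)/def2-SVP in the gas phase, with each barrier counted from the reactant at its lowest located minimum, wherever nothing else is named. For this step the calculation finds a 12.8 kcal/mol barrier above the reactant at its lowest located minimum, in electronic energy at B3LYP-D3(BJ)/def2-SVP in the gas phase, beside a reaction energy that comes to -22.9 kcal/mol between the reactant and the product, each at its lowest located minimum, in electronic energy at B3LYP-D3(BJ)/def2-SVP in the gas phase.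

What does the step cost at B3LYP/6-31G(d)? The computed values are a 15.1 kcal/mol barrier above the reactant at its lowest located minimum, in electronic energy at B3LYP/6-31G(d)//B3LYP-D3(BJ)/def2-SVP in the gas phase and a reaction energy that comes to -20.3 kcal/mol between the reactant and the product, each at its lowest located minimum, in electronic energy at B3LYP/6-31G(d)//B3LYP-D3(BJ)/def2-SVP in the gas phase. From B3LYP-D3(BJ)/def2-SVP to B3LYP/6-31G(d)//B3LYP-D3(BJ)/def2-SVP the barrier, counted from the reactant at its lowest located minimum, rises by 2.3 kcal/mol; both barriers are in electronic energy in the gas phase.

Now take M06-2X/6-31G(d) and then M06-2X/6-311+G(d,p), which is one functional with two basis sets. The first of these yields a 19.0 kcal/mol barrier above the reactant at its lowest located minimum, in electronic energy at M06-2X/6-31G(d)//B3LYP-D3(BJ)/def2-SVP in the gas phase, alongside a reaction energy that comes to -22.3 kcal/mol between the reactant and the product, each at its lowest located minimum, in electronic energy at M06-2X/6-31G(d)//B3LYP-D3(BJ)/def2-SVP in the gas phase. From B3LYP-D3(BJ)/def2-SVP to M06-2X/6-31G(d)//B3LYP-D3(BJ)/def2-SVP the barrier, counted from the reactant at its lowest located minimum, rises by 6.2 kcal/mol; both barriers are in electronic energy in the gas phase. The second yields a 19.5 kcal/mol barrier above the reactant at its lowest located minimum, in electronic energy at M06-2X/6-311+G(d,p)//B3LYP-D3(BJ)/def2-SVP in the gas phase, alongside a reaction energy that comes to -20.1 kcal/mol between the reactant and the product, each at its lowest located minimum, in electronic energy at M06-2X/6-311+G(d,p)//B3LYP-D3(BJ)/def2-SVP in the gas phase. From B3LYP-D3(BJ)/def2-SVP to M06-2X/6-311+G(d,p)//B3LYP-D3(BJ)/def2-SVP the barrier, counted from the reactant at its lowest located minimum, rises by 6.7 kcal/mol; both barriers are in electronic energy in the gas phase.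

Two levels remain, and the same two questions apply to each. With the first, the step carries a 20.3 kcal/mol barrier above the reactant at its lowest located minimum, in electronic energy at PBE0-D3(BJ)/def2-TZVP//B3LYP-D3(BJ)/def2-SVP in the gas phase, next to a reaction energy that comes to -12.9 kcal/mol between the reactant and the product, each at its lowest located minimum, in electronic energy at PBE0-D3(BJ)/def2-TZVP//B3LYP-D3(BJ)/def2-SVP in the gas phase. From B3LYP-D3(BJ)/def2-SVP to PBE0-D3(BJ)/def2-TZVP//B3LYP-D3(BJ)/def2-SVP the barrier, counted from the reactant at its lowest located minimum, rises by 7.5 kcal/mol; both barriers are in electronic energy in the gas phase. With the second, the step carries a 23.8 kcal/mol barrier above the reactant at its lowest located minimum, in electronic energy at ωB97X-D/def2-TZVP//B3LYP-D3(BJ)/def2-SVP in the gas phase, next to a reaction energy that comes to -14.7 kcal/mol between the reactant and the product, each at its lowest located minimum, in electronic energy at ωB97X-D/def2-TZVP//B3LYP-D3(BJ)/def2-SVP in the gas phase. From B3LYP-D3(BJ)/def2-SVP to ωB97X-D/def2-TZVP//B3LYP-D3(BJ)/def2-SVP the barrier, counted from the reactant at its lowest located minimum, rises by 11.0 kcal/mol; both barriers are in electronic energy in the gas phase.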